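The bonds to be made in `[CH2:1]=[S+:4][O-:3].CC/[CH:6]=[CH:7]/C=O>>CC[C@@H:6]1[O:3][S:4][CH2:1][C@H:7]1C=O` are C1-C7 and O3-C6. The step drawn here, read from left to right, is a 1,3-dipolar cycloaddition of a sulfine (a thiocarbonyl oxide) to an alkene. The sulfine, `[CH2:1]=[S+:4][O-:3]`, is a chain of three heavy atoms with S4 in the middle. C1 is a methylene end that carries two hydrogens and is joined to S4 by a double bond; S4 bears a formal positive charge and O3, at the other end, a formal negative charge. The alkene, `CC/[CH:6]=[CH:7]/C=O`, is an aldehyde with a carbon-carbon double bond between C6 and C7, drawn trans. C6 carries an ethyl group and one hydrogen; C7 carries the formyl group and one hydrogen. Each end of the sulfine meets one alkene carbon: the methylene end C1 meets C7, the carbon with the formyl group, and the oxygen end O3 meets C6, the carbon with the ethyl group. The new bond C1-C7 forms and the new bond O3-C6 forms in the same step. C1-S4 drops to a single bond, and C7-C6 drops to a single bond. The formyl group and the ethyl group take no part in the bond changes as drawn. At the saddle point the reacting atoms form a ring of five atoms, and the shape of the transition state is exo, with the formyl group's carbonyl s-trans to the reacting C6-C7 double bond. The product, `CC[C@@H:6]1[O:3][S:4][CH2:1][C@H:7]1C=O`, has a saturated ring in which S4 and O3 are neighbours and uncharged as drawn; C6 now bears O3, C7 now bears C1, and both carbons are drawn as stereocentres. The geometries come from B3LYP-D3(BJ)/def2-SVP; the barriers, electronic energies in the gas phase, count from the separated molecules. This step's barrier reads 8.7 kcal/mol at B3LYP-D3(BJ)/def2-SVP and 16.6 kcal/mol at B3LYP-D3(BJ)/def2-TZVP, a move by +7.9 kcal/mol. In its class, 423 steps computed alike, the same change comes to +9.3 kcal/mol in the median and to between +7.8 kcal/mol and +11.0 kcal/mol in eight of ten: this step lies inside that span. For a next step of this class computed alike: add the class's median to the barrier at B3LYP-D3(BJ)/def2-SVP and allow for 1.7 kcal/mol: so near the sum came to the barrier at B3LYP-D3(BJ)/def2-TZVP in eight of ten or more of these steps. Held against this step: the sum, 18.0 kcal/mol, lies 1.4 kcal/mol from the barrier at B3LYP-D3(BJ)/def2-TZVP, 16.6 kcal/mol: inside the allowance.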